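I look at the drawing: `C[C:6](=O)[C@:9]1(C)[CH:1]=[CH:7][C:8](C(F)(F)F)=[CH:3]1>>C[C:6](=O)[C@H:1]1[C:9](C)=[CH:3][C:8](C(F)(F)F)=[CH:7]1`. I count around the ring from C9: C1, C7, C8, C3, and back to C9. That makes five ring carbons. C9 carries two groups, a methyl group and an acetyl group, which is attached through its carbonyl carbon C6. C1 and C3 are the two ring neighbours of C9, and each bears one hydrogen. C7 bears one hydrogen too. C8 has no bond to C9, and it holds the trifluoromethyl group. The two double bonds of the ring are C1-C7 and C8-C3.

Now I read the right-hand side. The acetyl group stands on C1, and C1 still has its hydrogen. C9 has only its methyl group left. So C6-C1 forms and C6-C9 breaks. C3 never receives the acetyl group. Inside the ring, C9-C3 rises to a double bond and C7-C8 rises to a double bond. C1-C7 drops to a single bond, and C8-C3 drops to a single bond. The trifluoromethyl group stays on C8.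

The step drawn here, read from left to right, is a [1,5]-sigmatropic shift of an acyl group around a cyclopentadiene ring.

That settles the bonds, and the energies come next. The saddle point and the minima on both sides were optimised at B3LYP-D3(BJ)/def2-SVP. Unless something else is named, an energy here is an electronic energy at B3LYP-D3(BJ)/def2-SVP in the gas phase, and a barrier is counted from the reactant at its lowest located minimum. Five other levels stand beside that one, each of them a single point on those geometries. How high is the barrier at each level? What does going from the geometry's own level to each of the five do to it? What reaction energy does each level give?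

I take the shifts before the barriers, and I commit to one order of levels. Set against B3LYP-D3(BJ)/def2-SVP, B3LYP/6-31G(d)//B3LYP-D3(BJ)/def2-SVP moves the barrier, counted from the reactant at its lowest located minimum, by 0.0 kcal/mol, which counts as about the same, both in electronic energy in the gas phase. Now the basis set changes. Set against B3LYP-D3(BJ)/def2-SVP, B3LYP/def2-SVP//B3LYP-D3(BJ)/def2-SVP moves the barrier, counted from the reactant at its lowest located minimum, by 0.1 kcal/mol, which counts as about the same, both in electronic energy in the gas phase. A new functional comes next. Set against B3LYP-D3(BJ)/def2-SVP, M06-2X/6-311+G(d,p)//B3LYP-D3(BJ)/def2-SVP raises the barrier, counted from the reactant at its lowest located minimum, by 1.7 kcal/mol, both in electronic energy in the gas phase. Then one more functional, in two basis sets. Set against B3LYP-D3(BJ)/def2-SVP, PBE0-D3(BJ)/def2-SVP//B3LYP-D3(BJ)/def2-SVP lowers the barrier, counted from the reactant at its lowest located minimum, by 1.2 kcal/mol, both in electronic energy in the gas phase. The second basis set of that pair gives the last shift. Set against B3LYP-D3(BJ)/def2-SVP, PBE0-D3(BJ)/def2-TZVP//B3LYP-D3(BJ)/def2-SVP moves the barrier, counted from the reactant at its lowest located minimum, by 0.3 kcal/mol, which counts as about the same, both in electronic energy in the gas phase.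

Now the barriers themselves, with the geometry's own level at the head and the others in the same order. The barrier in electronic energy above the reactant at its lowest located minimum in the gas phase, always with the saddle point and the minima on both sides as optimised at B3LYP-D3(BJ)/def2-SVP, comes to 17.4 kcal/mol at B3LYP-D3(BJ)/def2-SVP, 17.4 kcal/mol at B3LYP/6-31G(d), 17.4 kcal/mol at B3LYP/def2-SVP, 19.1 kcal/mol at M06-2X/6-311+G(d,p), 16.2 kcal/mol at PBE0-D3(BJ)/def2-SVP and 17.1 kcal/mol at PBE0-D3(BJ)/def2-TZVP.

That leaves the reaction energies, between the same structures and in the same order. The geometry's own level gives a -3.0 kcal/mol reaction energy in electronic energy between the separate, relaxed molecules of the two sides at B3LYP-D3(BJ)/def2-SVP in the gas phase. Then comes a -3.8 kcal/mol reaction energy in electronic energy between the separate, relaxed molecules of the two sides at B3LYP/6-31G(d)//B3LYP-D3(BJ)/def2-SVP in the gas phase. The next entry is a -3.6 kcal/mol reaction energy in electronic energy between the separate, relaxed molecules of the two sides at B3LYP/def2-SVP//B3LYP-D3(BJ)/def2-SVP in the gas phase. I write down a -2.2 kcal/mol reaction energy in electronic energy between the separate, relaxed molecules of the two sides at M06-2X/6-311+G(d,p)//B3LYP-D3(BJ)/def2-SVP in the gas phase for the new functional. Then there is a -3.1 kcal/mol reaction energy in electronic energy between the separate, relaxed molecules of the two sides at PBE0-D3(BJ)/def2-SVP//B3LYP-D3(BJ)/def2-SVP in the gas phase. The final single point gives a -3.4 kcal/mol reaction energy in electronic energy between the separate, relaxed molecules of the two sides at PBE0-D3(BJ)/def2-TZVP//B3LYP-D3(BJ)/def2-SVP in the gas phase.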